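`O=[C:1]1[CH:7]=[C:3](c2ccncc2)[C@@H:4]1F`

Note to self on this pair of ring openings. Both reactants are drawn as four-membered rings. C1 carries the carbonyl oxygen, C4 carries the fluorine, and C7 and C3 share the ring double bond. The 4-pyridyl member starts from `O=[C:1]1[CH:7]=[C:3](c2ccncc2)[C@@H:4]1F` and the bromo member from `O=[C:1]1[CH:7]=[C:3](Br)[C@@H:4]1F`. The one thing changed is the group on C3: a 4-pyridyl group in one member, a bromine atom in the other. C3 is bonded to C4, and C4 is one end of the bond that breaks: the group stands next to that bond. C3 keeps its three neighbours throughout. C1-C4 breaks, C1-C7 and C3-C4 each rise to a double bond, and C7-C3 drops to a single bond. The product of the 4-pyridyl member is `O=C=C/C(=C\F)c1ccncc1`, and the bromo member gives `O=C=C/C(Br)=C\F`.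

The forecaster reasoned that the group on C3 would work through conjugation with the opening carbon chain. The forecaster pictured the flat 4-pyridyl ring taking up electron density at the stretched transition state, and expected it to gain more there than it would lose in the reactant. The forecaster judged that bromine would overlap poorly with the carbon pi system and would add little difference between the closed ring and the opening one. The forecaster concluded that the 4-pyridyl member should have the lower barrier of the two, and it guessed how wide the gap would be.

Unless something else is named, an energy here is an electronic energy at ωB97M-V/def2-TZVP on geometries from B3LYP-D3(BJ)/def2-SVP in the gas phase, and a barrier is counted from the reactant at its lowest located minimum. On the order of the two members, the blind forecast that the 4-pyridyl member would have the lower barrier does not hold: the barrier in electronic energy above the reactant at its lowest located minimum at ωB97M-V/def2-TZVP//B3LYP-D3(BJ)/def2-SVP in the gas phase for the bromo member, 35.0 kcal/mol, is lower than that for the 4-pyridyl member, 36.9 kcal/mol. The blind forecast of 1.5 kcal/mol for the gap by which the 4-pyridyl member would lie below the other, both barriers taken in electronic energy above the reactant at its lowest located minimum at ωB97M-V/def2-TZVP//B3LYP-D3(BJ)/def2-SVP in the gas phase, came out 3.4 kcal/mol too large.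

Going from the 4-pyridyl group to bromine on C3, the barrier in electronic energy above the reactant at its lowest located minimum at ωB97M-V/def2-TZVP//B3LYP-D3(BJ)/def2-SVP in the gas phase of the bromo member lies 1.9 kcal/mol below that of the 4-pyridyl member.

Each member's transition state comes next, and the atoms to look at are C1 and C4, the two ends of the breaking bond. The charges are IAO charges and the bond orders are of Wiberg's kind, in the IAO basis, at B3LYP-D3(BJ)/def2-SVP. On those two atoms, the two members are about the same in the charge on C1 and the charge on C4, all at the transition state. As for position along the path, the transition state is central in both members.

The step ends at the separated products. The reaction energy in electronic energy between the separate, relaxed molecules of the two sides at ωB97M-V/def2-TZVP//B3LYP-D3(BJ)/def2-SVP in the gas phase for the 4-pyridyl member, -1.3 kcal/mol, and that for the bromo member, -2.2 kcal/mol, are about the same.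

The remaining check is the pair of barriers on the geometry level itself: the barrier in electronic energy above the reactant at its lowest located minimum at B3LYP-D3(BJ)/def2-SVP in the gas phase for the bromo member, 30.6 kcal/mol, is lower than that for the 4-pyridyl member, 33.8 kcal/mol.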